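`COC[C:6]#[N+:5][CH-:2][C:1]1=[C:7]([CH3:10])CCC1`

The bonds to make and break, H10-C6 and H10-C10, you can read off the labels of this reaction: `COC[C:6]#[N+:5][CH-:2][C:1]1=[C:7]([CH3:10])CCC1>>COC/[CH:6]=[N:5]/[CH:2]=[C:1]1/CCC[C:7]1=[CH2:10]`. As drawn, from left to right, this step is a [1,6] shift of hydrogen from a methyl group, cis to the dipole on the far carbon of the vinyl group, to the nitrile carbon of a C-vinyl nitrile ylide, giving a 2-azatriene.

What does the reactant look like around those atoms? You have a chain of C6, N5 and C2 attached to a five-membered ring of carbons. C6 carries a methoxymethyl group and a triple bond to N5. N5 bears the formal positive charge, and C2, with one hydrogen, bears the formal negative charge. C2 is attached to C1, and C1 is joined by a double bond to its ring neighbour C7. Where does the hydrogen start? H10 is one of the three hydrogens on C10, the methyl carbon on C7. And where does it end? On C6, which in the product has the former H10, the methoxymethyl group and a double bond to N5. Now the carbons of the ring. C7-C1 drops to a single bond. C1-C2 rises to a double bond, outside the ring. C10-C7 rises to a double bond, also outside the ring, with C10 as a methylene end. What of the formal charges? The product has none.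

A solvent model enters by single points alone, on the geometries optimised in the gas phase; barriers are heights above the reactant at its lowest located minimum; barriers are told in electronic energy, at B3LYP-D3(BJ)/def2-SVP. In the gas phase this step's barrier is 15.3 kcal/mol; in a conductor-like polarizable continuum model of acetonitrile it is 16.5 kcal/mol: the change of medium shifts the barrier by +1.2 kcal/mol. Taking the 166 counted steps of the class together, eight of ten shifts lie from +0.8 kcal/mol to +1.5 kcal/mol, around a median of +1.2 kcal/mol; this step is one of the counted; it lies within that span. Where a further step of this class comes in, the barrier in the conductor-like model of acetonitrile is estimated as the one in the gas phase plus 1.2 kcal/mol; the margin that goes with the estimate is 0.4 kcal/mol (so far does the span reach from its median); the margin is as wide as the shift scatters in the class and says nothing of a model's accuracy. Put to this step, the rule gives 15.3 kcal/mol plus 1.2 kcal/mol, or 16.5 kcal/mol: to the tenth the barrier computed in the conductor-like model of acetonitrile; with nothing added the gap would be 1.2 kcal/mol.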